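`C[C:2]#[N+:1][CH2-:8].CC(C)N(C)[C:6]#[N:4]`

I need two new bonds, C2-C6 and C8-N4, and I read them off the drawing: `C[C:2]#[N+:1][CH2-:8].CC(C)N(C)[C:6]#[N:4]>>CC(C)N(C)[C:6]1=[N:4][CH2:8][N:1]=[C:2]1C`. Nothing on that drawing breaks outright. C6-N4 and N1-C2 are each drawn triple on the left and double on the right. The step drawn here, read from left to right, is a 1,3-dipolar cycloaddition of a nitrile ylide to a nitrile. Partner A is `[CH2-:8][N+:1]#[C:2]C`, which bears N1, C2 and C8, and partner B is `CC(C)N(C)[C:6]#[N:4]`, which bears N4 and C6.

Now I look at what sits on the reacting atoms. In partner A, C8 is a methylene end drawn with the formal negative charge, and N1 carries the formal positive charge. C2 bears a methyl group. In partner B, C6 bears a nitrogen that carries a methyl and an isopropyl group. N4 carries no group at all. The product holds a five-membered ring with two ring nitrogens. I trace it by hand: C2, C6, N4, C8, N1, and back to C2.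

Three questions are open for me. How long are the two new bonds at the saddle point? Which partner gives up electrons? What does it cost to bend each one?

I take the lengths now. At the saddle point I find 2.39 Å for C2-C6 and 2.32 Å for C8-N4 at the transition state. The closed ring has C2-C6 at 1.51 Å at the product end of the path and C8-N4 at 1.44 Å.

I want progress in numbers next. By bond order is meant the Wiberg bond order in the IAO basis, by charge the IAO charge, at B3LYP-D3(BJ)/def2-SVP. How far has each new bond come? C2-C6 has made 23% of its change in bond order at the transition state, and C8-N4 has made 21% of its change in bond order. At the transition state, C2-C6 and C8-N4 are about equally far along. I commit to that and turn to the bonds already present. Here I read a bond order of 2.46 for C6-N4 at the transition state and a bond order of 1.54 for C8-N1. Where does this point lie on the path? The transition state is early, and along the path the bonds change in one stage.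

Which partner gives up electrons? Partner A has given up 0.15 e of charge at the transition state, and partner B has taken up 0.15 e of charge at the transition state. I check the orbitals next. The gap from the HOMO of partner A to the LUMO of partner B at B3LYP-D3(BJ)/def2-SVP, 6.3 eV, and the gap from the HOMO of partner B to the LUMO of partner A at B3LYP-D3(BJ)/def2-SVP, 6.4 eV, are about the same.

Only now do I turn to energy. Unless something else is named, an energy here is an electronic energy at ωB97M-V/def2-TZVP on geometries from B3LYP-D3(BJ)/def2-SVP in the gas phase, and a barrier is counted from the separated molecules. How high is the climb? Computed, the step has a barrier of 8.5 kcal/mol in electronic energy above the separated molecules at ωB97M-V/def2-TZVP//B3LYP-D3(BJ)/def2-SVP in the gas phase. What does it take to bend each partner into shape? In the calculation, the 10.9 kcal/mol of electronic energy to distort partner A, the 9.7 kcal/mol of electronic energy to distort partner B and the electronic interaction energy of -14.3 kcal/mol between them add up to the barrier of 6.3 kcal/mol in electronic energy above the separated molecules at B3LYP-D3(BJ)/def2-SVP in the gas phase. Where does the step end? The calculation closes with a reaction energy in electronic energy between the separate, relaxed molecules of the two sides at ωB97M-V/def2-TZVP//B3LYP-D3(BJ)/def2-SVP in the gas phase that comes to -70.8 kcal/mol.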